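At the reactant end of the path two separate molecules stand side by side. One is `CC=[N+]=[N-]`, written with labels as `C[CH:6]=[N+:5]=[N-:2]`: a chain of three reacting atoms in which the carbon C6 carries a methyl group and a hydrogen, the central nitrogen N5 bears the formal positive charge and the terminal nitrogen N2 the formal negative charge. The other is `CC(C)=CC=O`, with labels `C[C:3](C)=[CH:4]C=O`: its carbon-carbon double bond joins C3, which carries two methyl groups, to C4, which carries a hydrogen and the aldehyde group. The product `C[C@@H:6]1[N:5]=[N:2][C:3](C)(C)[C@@H:4]1C=O` is a ring of five atoms, and reading round it gives the connections C6, N5, N2, C3, C4 and back to C6. Two bonds are new: C6-C4 forms and N2-C3 forms. Within the drawn structures C6-N5 drops to a single bond and C4-C3 drops to a single bond, while N5 and N2 remain joined by a double bond and both formal charges disappear. The whole change is `C[CH:6]=[N+:5]=[N-:2].C[C:3](C)=[CH:4]C=O>>C[C@@H:6]1[N:5]=[N:2][C:3](C)(C)[C@@H:4]1C=O`.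

In the transition state the reacting atoms form a ring of five atoms, with the aldehyde carbonyl group s-trans to the reacting C4-C3 double bond. The structures leave several questions open. How many stages does the path have? Where along it does the transition state lie? How high is the barrier? And how far has each of the two new bonds come at a given point?

Two conventions are needed to follow the path. For the bonds, by bond order is meant the Wiberg bond order in the IAO basis. For the energies, what follows is electronic energy at B3LYP-D3(BJ)/def2-SVP in the gas phase wherever nothing else is named, with each barrier counted from the complex of the two partners.

The place to look at the start of the stretch is the pair of gaps between the two molecules, from C6 to C4 and from N2 to C3. 1% into the stretch of the path in which the bonds change, the electronic energy at B3LYP-D3(BJ)/def2-SVP in the gas phase stands at 6.5 kcal/mol above the complex of the two partners; C6-C4 is 2.77 Å long (bond order 0.04), N2-C3 is 2.55 Å long (0.07).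

As to the form of the profile, the path has a single stage. On the position of the saddle point, the transition state lies at 43% of the stretch of the path in which the bonds change, and judged by how far the bond changes have come, the transition state is early. The top of the profile corresponds to a barrier in electronic energy above the complex of the two partners at B3LYP-D3(BJ)/def2-SVP in the gas phase that comes to 16.3 kcal/mol. A single-point energy on the same geometry yields a barrier in electronic energy above the complex of the two partners at ωB97M-V/def2-TZVP//B3LYP-D3(BJ)/def2-SVP in the gas phase that comes to 17.7 kcal/mol.

The next matter is the progress of each new bond, taken separately. For the carbon-carbon contact, C6-C4 reaches half of its change at 56% of the stretch of the path in which the bonds change. For the nitrogen-carbon contact, N2-C3 reaches half of its change at 52% of that stretch.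

Beyond the saddle point and beyond both of these marks, the same two distances and their bond orders are again what to inspect, now with the energy of the closing ring beside them. 75% into the stretch of the path in which the bonds change, the electronic energy at B3LYP-D3(BJ)/def2-SVP in the gas phase stands at 2.9 kcal/mol above the complex of the two partners; C6-C4 is 1.93 Å long (bond order 0.72), N2-C3 is 1.80 Å long (0.73).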